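Two molecules meet in `CC[c:5]1o[cH:4][cH:3][cH:9]1.COC(=O)C[CH:6]=[O:2]>>CC[C@:5]12O[C@H:4]([CH:3]=[CH:9]1)[O:2][C@@H:6]2CC(=O)OC`. One is a five-membered ring of four carbons and one oxygen. C5 carries the ethyl group and is bonded to the ring oxygen and to C9. C4 carries a hydrogen and is bonded to the same oxygen and to C3. The other molecule is an open chain. C6 is an aldehyde carbon, double-bonded to O2 and carrying a hydrogen, and a methylene group joins it to the ester group. Two bonds must form: C5-C6 and C4-O2. C6-O2 drops to a single bond. C5-C9 and C3-C4 each drop to a single bond, and C9-C3 rises to a double bond. The ring oxygen stays bonded to both C4 and C5.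

As drawn, from left to right, this step is a hetero-Diels-Alder reaction of a diene with a heterodienophile.

The saddle point and the minima on both sides were optimised at B3LYP-D3(BJ)/def2-SVP in the gas phase, and every other level named here is a single point on those geometries. In the optimised saddle point the reacting atoms form a ring of six atoms, and its shape is endo. How high is the barrier at the geometry's own level? What does each single point give for the same structures? And how far does each barrier lie from the value at the geometry's own level?

Throughout, energies are given in electronic energy at B3LYP-D3(BJ)/def2-SVP in the gas phase and a barrier is counted from the separated molecules, unless something else is named. The geometry's own level gives a 19.2 kcal/mol barrier in electronic energy above the separated molecules at B3LYP-D3(BJ)/def2-SVP in the gas phase. The single points open with a 27.8 kcal/mol barrier in electronic energy above the separated molecules at B3LYP/6-31G(d)//B3LYP-D3(BJ)/def2-SVP in the gas phase. The second of them gives a 23.6 kcal/mol barrier in electronic energy above the separated molecules at B3LYP-D3(BJ)/def2-TZVP//B3LYP-D3(BJ)/def2-SVP in the gas phase. The pair that comes next starts with an 18.1 kcal/mol barrier in electronic energy above the separated molecules at M06-2X/6-31G(d)//B3LYP-D3(BJ)/def2-SVP in the gas phase. That pair closes with a 20.7 kcal/mol barrier in electronic energy above the separated molecules at M06-2X/6-311+G(d,p)//B3LYP-D3(BJ)/def2-SVP in the gas phase. The final single point yields a 21.1 kcal/mol barrier in electronic energy above the separated molecules at ωB97M-V/def2-TZVP//B3LYP-D3(BJ)/def2-SVP in the gas phase.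

What separates the two sides of the step? The geometry's own level gives a reaction energy that comes to 2.7 kcal/mol in electronic energy between the separate, relaxed molecules of the two sides at B3LYP-D3(BJ)/def2-SVP in the gas phase. The single points, in the same order, open with a reaction energy that comes to 10.6 kcal/mol in electronic energy between the separate, relaxed molecules of the two sides at B3LYP/6-31G(d)//B3LYP-D3(BJ)/def2-SVP in the gas phase. The second of them gives a reaction energy that comes to 8.0 kcal/mol in electronic energy between the separate, relaxed molecules of the two sides at B3LYP-D3(BJ)/def2-TZVP//B3LYP-D3(BJ)/def2-SVP in the gas phase. The pair that comes next starts with a reaction energy that comes to -4.4 kcal/mol in electronic energy between the separate, relaxed molecules of the two sides at M06-2X/6-31G(d)//B3LYP-D3(BJ)/def2-SVP in the gas phase. That pair closes with a reaction energy that comes to -0.8 kcal/mol in electronic energy between the separate, relaxed molecules of the two sides at M06-2X/6-311+G(d,p)//B3LYP-D3(BJ)/def2-SVP in the gas phase. The final single point yields a reaction energy that comes to -1.3 kcal/mol in electronic energy between the separate, relaxed molecules of the two sides at ωB97M-V/def2-TZVP//B3LYP-D3(BJ)/def2-SVP in the gas phase.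

Now the shifts of the barrier against the geometry's own level, in the same order. To begin, in electronic energy in the gas phase, the change from B3LYP-D3(BJ)/def2-SVP to B3LYP/6-31G(d)//B3LYP-D3(BJ)/def2-SVP raises the barrier, counted from the separated molecules, by 8.6 kcal/mol. Then, in electronic energy in the gas phase, the change from B3LYP-D3(BJ)/def2-SVP to B3LYP-D3(BJ)/def2-TZVP//B3LYP-D3(BJ)/def2-SVP raises the barrier, counted from the separated molecules, by 4.4 kcal/mol. For the step after that, in electronic energy in the gas phase, the change from B3LYP-D3(BJ)/def2-SVP to M06-2X/6-311+G(d,p)//B3LYP-D3(BJ)/def2-SVP raises the barrier, counted from the separated molecules, by 1.5 kcal/mol. Finally, in electronic energy in the gas phase, the change from B3LYP-D3(BJ)/def2-SVP to ωB97M-V/def2-TZVP//B3LYP-D3(BJ)/def2-SVP raises the barrier, counted from the separated molecules, by 1.9 kcal/mol.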